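`C/[C:7](O)=[CH:9]/[N:8]=[CH:1]/C`

Four bonds have to change, C7-C1, C7-C9, C9-N8 and C1-N8, in `C/[C:7](O)=[CH:9]/[N:8]=[CH:1]/C>>C[C:7]1(O)[CH:9]=[N:8][CH:1]1C`. A carbon-carbon bond forms, a carbon-nitrogen single bond becomes a double bond, a carbon-carbon double bond becomes a single bond and a carbon-nitrogen double bond becomes a single bond: this pattern the step shares with the other members of its class, steps that start from one molecule, all from a public data set, all recomputed alike. For the class it counts which bonds change and which of them share an atom, nothing else in the molecule; no member has more than 10 non-hydrogen atoms.

The reactant is an open chain, an enol joined through C9 to the nitrogen of an imine. C7 is the enol carbon: it carries a hydroxyl group and a methyl group and is double-bonded to C9. C9 carries one hydrogen and is singly bonded to N8. N8 is double-bonded to C1, the imine carbon, which carries one hydrogen and a methyl group. The reacting stretch of the chain therefore runs C7, C9, N8, C1, and its two ends are the carbons that have to meet. C7-C1 forms, and this new bond joins the two carbons that each carry a methyl group. C7-C9 drops to a single bond, C9-N8 rises to a double bond, and C1-N8 drops to a single bond. The product `C[CH:1]1[N:8]=[CH:9][C:7]1(C)O` is a four-membered ring of three carbons and one nitrogen, and its one double bond is now the imine between C9 and N8. C7 now bears four non-hydrogen neighbours: the hydroxyl oxygen, the methyl carbon, C1 and C9.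

Electronic energies in the gas phase, barriers from the minimum at the reactant end of the path; both levels on geometries from B3LYP-D3(BJ)/def2-SVP. The barrier of this step: 49.6 kcal/mol at M06-2X/def2-TZVP; 47.8 kcal/mol at ωB97M-V/def2-TZVP; the move, -1.8 kcal/mol. Among the 289 steps of its class computed alike the median move is -2.1 kcal/mol; between -2.8 kcal/mol and -1.5 kcal/mol lie eight of ten: this step lies inside that span. The barrier at ωB97M-V/def2-TZVP of a next step computed alike is estimated by its barrier at M06-2X/def2-TZVP with the class's median added, give or take 0.7 kcal/mol: it held in eight of ten or more of these steps. If nothing is added, this step's barrier at M06-2X/def2-TZVP is 1.8 kcal/mol off the one at ωB97M-V/def2-TZVP; with the median added the sum reads 47.5 kcal/mol and misses by 0.3 kcal/mol: within the allowance. This step is itself among the 289 steps counted.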